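Which bonds between the labelled atoms have to be made and broken in `C[C:8](=[O:5])[CH:1]=[C:6]=[O:7].CC(C)[C:2](C)=[O:4]>>CC(C)[C@@:2]1(C)[O:5][C:8](C)=[CH:1][C:6](=[O:7])[O:4]1`?

The step drawn here, read from left to right, is a [4+2] cycloaddition of an alpha-oxoketene with a carbonyl compound to a 1,3-dioxin-4-one.

What does each molecule bring? The alpha-oxoketene is `C[C:8](=[O:5])[CH:1]=[C:6]=[O:7]`. Its chain runs from C8 through C1 to C6. C8 carries a methyl group and the ketone oxygen O5, and a single bond joins C8 to C1. C1 bears one hydrogen and a double bond to C6, and C6 carries a double bond to O7, which completes the ketene unit. The carbonyl compound is `C[C:2](=[O:4])C(C)C`, a ketone. Its carbonyl carbon C2 carries O4 by a double bond, along with a methyl group and an isopropyl group.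

Which atoms take part? From the alpha-oxoketene come the four atoms O5, C8, C1 and C6, and from the ketone the two atoms C2 and O4. The methyl groups, the isopropyl group and O7 stay on the atoms that carry them.

What happens to the bonds? Two bonds form: O5-C2 joins the ketone oxygen of the alpha-oxoketene to the ketone's carbonyl carbon, and C6-O4 joins the ketene carbon to the ketone's oxygen. As drawn, neither molecule loses an atom, and each remaining change is one of bond order. C8-C1 rises to a double bond. O5-C8, C1-C6 and C2-O4 each drop to a single bond.

What is new in the product? `C[C:8]1=[CH:1][C:6](=[O:7])[O:4][C@@:2](C)(C(C)C)[O:5]1` holds a six-membered ring of O5, C2, O4, C6, C1 and C8. C2 now bears two ring oxygens, a methyl group and an isopropyl group, and it is drawn as a stereocentre. C6 bears O4 and its carbonyl oxygen O7, and C8 bears O5 and its methyl group.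

On geometries from B3LYP-D3(BJ)/def2-SVP throughout: electronic energies in the gas phase, with barriers from the complex of the two partners. At B3LYP-D3(BJ)/def2-SVP the saddle point lies 4.3 kcal/mol below the separated molecules and above the complex to which they first bind, 9.2 kcal/mol below them: the barriers here count from that complex. The depth of the complex is no sharp number here: in a double-zeta basis close partners borrow each other's basis functions, and that lowers both the complex and the transition state by a few kcal/mol against the separated molecules.

The barrier of this step: 4.9 kcal/mol at B3LYP-D3(BJ)/def2-SVP; 6.8 kcal/mol at B3LYP-D3(BJ)/def2-TZVP; the move, +1.9 kcal/mol. For that change the class's median is +1.7 kcal/mol over 248 steps computed alike; eight of ten lie between +0.8 kcal/mol and +2.4 kcal/mol; this step lies inside that span. Add the class's median to a barrier at B3LYP-D3(BJ)/def2-SVP: in eight of ten or more of these steps the sum lay within 0.9 kcal/mol of the barrier at B3LYP-D3(BJ)/def2-TZVP; on a next step of the class allow for as much. For this step too the sum came within the allowance: 6.6 kcal/mol, 0.2 kcal/mol from its barrier at B3LYP-D3(BJ)/def2-TZVP; without the median added the miss is 1.9 kcal/mol; this step is itself among the 248 steps counted.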